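Notes to self, reaction under study: `C/[N+:1]([CH2-:4])=[CH:8]/C#N.C/[CH:3]=[CH:6]/C#N>>C[N:1]1[CH2:4][C@H:6](C#N)[C@@H:3](C)[C@@H:8]1C#N`.

Two bonds to make: C8-C3 and C4-C6. No bond breaks outright. C3-C6 drops to a single bond.

Now the partners, one at a time. The ylide `[CH2-:4]/[N+:1](C)=[CH:8]\C#N` is a chain of three heavy atoms. C4 is a methylene end with a formal minus charge. N1 stands in the middle with a formal plus charge and a methyl group. C8 is doubly bound to N1 and carries a cyano group and one hydrogen.

The alkene `C/[CH:3]=[CH:6]/C#N` has a methyl group on C3 and a cyano group on C6, trans across the double bond.

Each end of the three-atom unit has to reach one alkene carbon: the methylene C4 goes to C6, and the cyano-bearing C8 goes to C3. The product `C[C@@H:3]1[C@@H:6](C#N)[CH2:4][N:1](C)[C@H:8]1C#N` shows that pairing. Walking round its ring from N1 gives C4, C6, C3, C8 and back to N1, five ring atoms in all.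

So C3, with its methyl group, ends up with a cyano-bearing carbon on each side. C4 ends up as a plain ring methylene between N1 and C6. N1 keeps its methyl group and has three single bonds, and both formal charges are gone as drawn. The two cyano groups stay on C6 and C8. C3, C6 and C8 are stereocentres in the product as drawn, each with one hydrogen.

Nothing leaves: every atom of both partners ends up in the product. This step passes through a saddle point of exo shape.

How high is the climb to that saddle point?

No structure was relaxed in a solvent: each number there rests on single points at the gas-phase geometries and is set against the gas phase; energies are electronic, at B3LYP-D3(BJ)/def2-SVP, the barrier counted from the complex of the two partners; 0.5 kcal/mol or less counts as about the same.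

The calculation finds a barrier of 10.4 kcal/mol in the gas phase for this step.

Acetonitrile lowers the barrier by 5.3 kcal/mol in the conductor-like model and lowers it by 4.7 kcal/mol in SMD.

Toluene lowers the barrier by 2.6 kcal/mol in the conductor-like model and lowers it by 1.3 kcal/mol in SMD.

Of the two solvents in the conductor-like model, acetonitrile gives the lower barrier, by 2.7 kcal/mol.

The charges are IAO charges.

The labelled atoms are N1, C4 and C8 of the ylide and C3 and C6 of the alkene, and at them C8-C3 and C4-C6 form and C3-C6 drops to a single bond.

Signs aside, the labelled atoms bear 0.16 e less charge at the transition state than at the reactant end of the path.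

Of every 100 steps computed alike whose labelled atoms bear over 0.10 e less charge, signs aside, at the transition state, acetonitrile in the conductor-like model lowers the barrier in 31, leaves it about the same in 36 and raises it in 33: this step is one of the 31 with the lower barrier; in SMD acetonitrile lowers this step's barrier.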